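`C=C/[CH:8]=[N+:3](/C)[CH2-:5].FC(F)(F)[CH:1]=[CH2:6]`

Question: which bonds change in the ring of five atoms C8, N3, C5, C6 and C1 in `C=C/[CH:8]=[N+:3](/C)[CH2-:5].FC(F)(F)[CH:1]=[CH2:6]>>C=C[C@@H:8]1[N:3](C)[CH2:5][CH2:6][C@@H:1]1C(F)(F)F`, and what does the step come to between its two sides?

As drawn, from left to right, this step is a 1,3-dipolar cycloaddition of an azomethine ylide to an alkene.

Three atoms of this ring, C8, N3 and C5, come from the ylide, and two, C1 and C6, come from the alkene. The ylide `C=C/[CH:8]=[N+:3](\[CH2-:5])C` is an open chain with a double bond between C8 and N3, a formal positive charge on N3 and a formal negative charge on C5. C5 is a methylene end, N3 carries a methyl group and C8 carries a vinyl group. The alkene `[CH2:6]=[CH:1]C(F)(F)F` has a double bond between C1 and C6, with the trifluoromethyl group on C1 and a methylene end at C6. The product `C=C[C@H:8]1[C@@H:1](C(F)(F)F)[CH2:6][CH2:5][N:3]1C` is a single uncharged molecule built on a five-membered ring with N3 as its nitrogen. Two bonds are new on the product side: C8-C1 forms and C5-C6 forms. C8-N3 drops to a single bond, and C1-C6 drops to a single bond. The formal charges on N3 and C5 are gone. C8 and C1 are stereocentres in the product. The transition state is exo, with the trifluoromethyl group as the reference group.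

For both reaction energies the reactant side's energy is taken off the product side's: a difference between the separate, relaxed molecules of the two sides; the geometries, the harmonic frequencies and the energies all come from one level, B3LYP-D3(BJ)/def2-SVP in the gas phase; in this class two molecules become one; free energies are for ideal gases at 298.15 K, each species at 1 atm. In electronic energy the reaction energy is -63.3 kcal/mol, in free energy -43.9 kcal/mol: this step's correction comes to +19.4 kcal/mol. By itself the entropy term is +15.2 kcal/mol: of two molecules' translation and rotation only one molecule's is left in the product; zero-point energy and thermal enthalpy make up the other +4.2 kcal/mol of the correction. Class aside, over 22,021 computed steps in which two molecules become one, none larger than 28 non-hydrogen atoms, around a median of +18.1 kcal/mol, four in five of the corrections lie from +16.1 kcal/mol to +19.7 kcal/mol; for a similar step of a class not counted here: add 18.1 kcal/mol to its electronic reaction energy; margin 2.0 kcal/mol. The margin is too narrow for some kinds of joining, though, whose correction is only about 15 kcal/mol. For the 449 steps counted in this class alone the correction has a median of +18.7 kcal/mol and spans +17.6 kcal/mol to +19.7 kcal/mol in four cases of five; this step lies inside that range. The reaction energy in free energy of a further step of this class is estimated by its electronic reaction energy plus 18.7 kcal/mol, the margin being 1.1 kcal/mol, that range's farthest reach from its median; a margin here is on the correction alone, not on the reaction energy's own accuracy. This step by the coarser rule: -45.2 kcal/mol, against -43.9 kcal/mol from the calculation, a gap of 1.3 kcal/mol, inside that rule's margin of 2.0 kcal/mol. The class's rule on this step: -63.3 kcal/mol plus 18.7 kcal/mol gives -44.6 kcal/mol, 0.7 kcal/mol from the computed -43.9 kcal/mol, inside the class's margin of 1.1 kcal/mol; the nearer estimate is the class's.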